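When two hydrogens pass from a ring to a carbon-carbon double bond, how far has each one travelled at the saddle point? The reaction is drawn as `C[C:9]1=[CH:4][CH2:6][CH2:7][CH:3]=[C:13]1F.N#C/[CH:11]=[CH:2]\C#N>>C[c:9]1[cH:4][cH:6][cH:7][cH:3][c:13]1F.N#C[CH2:11][CH2:2]C#N`. As drawn, from left to right, this step is a transfer of two hydrogens from a dihydroarene to an alkene, drawn as one step. Partner A is `C[C:9]1=[CH:4][CH2:6][CH2:7][CH:3]=[C:13]1F`, which bears C3, C4, C6, C7, C9, H6, H7 and C13, and partner B is `N#C/[CH:11]=[CH:2]\C#N`, which bears C2 and C11.

The ring of partner A has six members and carries a methyl group and a fluorine on neighbouring carbons. The methyl group stands on C9 and the fluorine on C13. The hydrogens that move are H6 on C6 and H7 on C7, and C6 and C7 are bonded to each other. In partner B, C2 and C11 each bear a cyano group. Two bonds form, H6-C11 and H7-C2, and two break, H6-C6 and C7-H7, while C11-C2 drops to a single bond. Do the two hydrogens move as a pair, or does one run ahead? Which partner gives up electrons, and what does it cost to bend each partner into shape?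

The saddle point shows lengths of 1.49 Å for H6-C11 and 1.48 Å for H7-C2 and 1.29 Å for H6-C6 and 1.29 Å for C7-H7 at the transition state. By bond order is meant the Wiberg bond order in the IAO basis, by charge the IAO charge, at B3LYP-D3(BJ)/def2-SVP. In these terms, the bond order of H6-C11 at the transition state, 0.35, and that of H7-C2, 0.36, are about the same, and the bond order of H6-C6 at the transition state, 0.55, and that of C7-H7, 0.55, are about the same. How far along the path does this point lie? The four forming and breaking bonds have made 40% of their change in bond order on average at the transition state, and the transition state is early. As for the pairing of the hydrogens, along the path H7-C2 and H6-C11 change together, and along the path C7-H7 and H6-C6 change together. The path has a single stage, with a synchronicity of 0.98 at the transition state.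

Charge passes between the partners on the way to this point: partner A has given up 0.29 e of charge at the transition state, and partner B has taken up 0.29 e of charge at the transition state.

The energies come next. Unless something else is named, an energy here is an electronic energy at ωB97M-V/def2-TZVP on geometries from B3LYP-D3(BJ)/def2-SVP in the gas phase and a barrier is counted from the complex of the two partners. Which pair of frontier orbitals lies closer? Here, the gap from the HOMO of partner B to the LUMO of partner A at B3LYP-D3(BJ)/def2-SVP, 7.7 eV, is larger than the gap from the HOMO of partner A to the LUMO of partner B at B3LYP-D3(BJ)/def2-SVP, 2.7 eV. How high is the climb? The calculation gives a 37.9 kcal/mol barrier above the complex of the two partners, in electronic energy at ωB97M-V/def2-TZVP//B3LYP-D3(BJ)/def2-SVP in the gas phase. What is the price of bending the two partners? For the separated molecules, the 32.6 kcal/mol of electronic energy to distort partner A, the 12.5 kcal/mol of electronic energy to distort partner B and the electronic interaction energy of -24.8 kcal/mol between them add up to the barrier of 20.3 kcal/mol in electronic energy above the separated molecules at B3LYP-D3(BJ)/def2-SVP in the gas phase. Where does the step end? The path closes with a reaction energy that comes to -38.7 kcal/mol between the minima at the two ends of the path, in electronic energy at ωB97M-V/def2-TZVP//B3LYP-D3(BJ)/def2-SVP in the gas phase.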